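`CC(=O)[N-:9]/[N+:5](C)=[N:3]/C.C=CC[CH:6]=[CH2:1]`

Bonds to make and break sit at N3, N5, N9, C1 and C6: `CC(=O)[N-:9]/[N+:5](C)=[N:3]/C.C=CC[CH:6]=[CH2:1]>>C=CC[C@@H:6]1[N:3](C)[N:5](C)[N:9](C(C)=O)[CH2:1]1`. As drawn, from left to right, this step is a 1,3-dipolar cycloaddition of an azimine to an alkene. N3-C6 forms and N9-C1 forms. N3-N5 drops to a single bond, and C6-C1 drops to a single bond. Nothing breaks outright in the drawing. Now the partners, for my own reference. The azimine is an open chain of three nitrogens. N9, at one end, carries the acetyl group and a formal negative charge. N5, in the middle, carries a methyl group and a formal positive charge. N3, at the other end, carries a methyl group and is double-bonded to N5. The other molecule is a diene, its two terminal alkene units linked through a single methylene. The reacting unit is the double bond between C6 and C1: C1 is a methylene end, and C6 has one hydrogen and the allyl group. New in the product is a five-membered ring of N3, N5, N9, C1 and C6, with both formal charges gone. C6 is now a stereocentre bearing N3, and C1 bears N9. In this class two molecules meet at the saddle point; its barriers here are measured from the separated molecules, at B3LYP-D3(BJ)/def2-SVP, gas phase, on that level's own geometries and harmonic frequencies. To the electronic barrier is added the change in zero-point energy, the energy that a molecule's vibrations keep even at absolute zero. With zero-point energy the barrier of this step reads 4.3 kcal/mol, in electronic energy 2.3 kcal/mol: they differ by the correction, +2.0 kcal/mol. The class is counted over 198 steps: their median correction is +1.6 kcal/mol, and four in five of them fall between +1.2 kcal/mol and +2.0 kcal/mol; the step told here lies at the upper end of that range. Adding 1.6 kcal/mol to the electronic barrier of each of these steps gave the one with zero-point energy to within 0.4 kcal/mol in at least four cases in five: the margin to keep. For this step the sum is 3.9 kcal/mol, the computed barrier 4.3 kcal/mol: a gap of 0.4 kcal/mol, inside the margin.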